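The two reactants are `C[NH:8]O` and `C=[CH:5][C:1](N)=O`. In the hydroxylamine, N8 carries a methyl group, a hydroxyl group and the hydrogen H8. In the acrylamide, C1 is the carbonyl carbon: it bears the carbonyl oxygen, an amino group and the vinyl carbon C5, which is doubly bonded to a terminal methylene group. The products are `C[N:8](O)[C:1](N)=O` and `C=[CH2:5]`. Setting the two sides next to each other gives four changes. N8-C1 forms and H8-C5 forms; N8-H8 breaks and C1-C5 breaks. The four reacting atoms close a ring of four atoms at the transition state.

From the structures alone, the forecaster reasoned that a vinyl group would be a very poor leaving group. It reasoned that this group could depart only if it received the proton from nitrogen. The forecaster argued that a ring of this size with nothing to relay the proton should cost much energy, and that the amino group on the carbonyl carbon should make that carbon a poorer target. The forecaster thought that the oxygen next to N8 would help somewhat by making the nitrogen a better nucleophile and its hydrogen more acidic. It expected attraction between the two partners to take off a little more. On geometry, the forecaster reasoned that nitrogen would have to be closely bound to C1 so that H8 could reach C5, and it expected N8-C1 to look like a stretched single bond. The forecaster judged that the developing vinyl anion would be very basic, so that the proton should need only partial transfer at the top. The forecaster concluded that N8-C1 would be the more advanced of the two bonds at nitrogen.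

The RGD1 data set gives the saddle point and the energies: electronic energies at B3LYP-D3/TZVP in the gas phase, each side as the set optimised it, each molecule on its own. Ours, on the set's geometries, are the bond orders (Wiberg, IAO basis) and the IAO charges, at B3LYP-D3(BJ)/def2-SVP. The set assigned the saddle point to this reaction with a trained classifier, and it reports no path followed from it at a DFT level.

How long are the four bonds of the ring? The optimised saddle point has 1.55 Å for H8-C5 and 1.60 Å for N8-C1 and 1.18 Å for N8-H8 and 2.23 Å for C1-C5 at the transition state. For the new bond at nitrogen, the forecast of 1.55 Å for N8-C1 is 0.05 Å shorter than the calculated value and counts as a hit. The forecast of 1.25 Å for N8-H8 is 0.07 Å longer than the calculated value and counts as a hit.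

Lengths of different kinds of bond are awkward to set side by side, and bond orders serve here. On the heavy-atom pair: C1-C5 has made 71% of its change in bond order, and at the transition state, C1-C5 and N8-C1 are about equally far along. For the hydrogen's new partner, H8-C5 has made 31% of its change in bond order at the transition state. Regarding the two bonds at N8, the forecast that N8-C1 would be further along than N8-H8 at the transition state holds: at the transition state, N8-H8 is less advanced than N8-C1; by the shares of their change, 67% for N8-C1 and 41% for N8-H8. As to the position of the saddle point between the two sides, on average the four forming and breaking bonds stand at 53% of their change in bond order, and this is a central transition state.

How high is the barrier? The data set's energies yield a barrier above the separate reactants that comes to 66.6 kcal/mol. On this height, the blind forecast of 60.0 kcal/mol for the barrier lies 6.6 kcal/mol under the calculated value. The two sides compare through a reaction energy that comes to -5.0 kcal/mol. The back reaction faces a reverse barrier of 71.6 kcal/mol above the separate products.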